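`CC[C:7]1=[CH:6][C@:1]2(C)[N:10]=[N:4][C@H:9]1[N:11]=[N:3]2`

Start with the two carbons that hold the bridge. C1 carries a methyl group and C9 carries a hydrogen. The ethyl group sits on C7, next to C9, and C6 carries a hydrogen between C7 and C1. The bridge is the azo unit of N3 and N11, and a second azo unit, N10 and N4, links C1 to C9 on another side of the bicycle. The reaction as drawn is `CC[C:7]1=[CH:6][C@:1]2(C)[N:10]=[N:4][C@H:9]1[N:11]=[N:3]2>>CC[c:7]1[cH:9][n:4][n:10][c:1](C)[cH:6]1.[N:11]#[N:3]`.

As drawn, from left to right, this step is a retro-Diels-Alder loss of dinitrogen from the bicyclic adduct of an azine and an alkyne.

As drawn, C1-N3 and N11-C9 break, N3 and N11 leave as dinitrogen, and the ring of C1, C6, C7, C9, N4 and N10 stays behind with its methyl and ethyl groups.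

From these structures the forecaster reasoned that three things pull in one direction: opening the bicycle, forming an aromatic ring and forming the nitrogen triple bond. The reaction energy should therefore be strongly negative. The forecaster judged C1-N3 and N11-C9 to be weak bonds. Each should readily give up its azo nitrogen to dinitrogen. The forecaster thought C1 and C9 partly prepared for the new ring. The methyl and ethyl groups should be spectators. The forecaster reasoned that slight stretching of the two bonds should be enough to cross the barrier.

Now the height of the climb. What follows is electronic energy at ωB97M-V/def2-TZVP on geometries from B3LYP-D3(BJ)/def2-SVP in the gas phase wherever nothing else is named, with each barrier counted from the reactant at its lowest located minimum. For this step the calculation finds a barrier of 2.4 kcal/mol in electronic energy above the reactant at its lowest located minimum at ωB97M-V/def2-TZVP//B3LYP-D3(BJ)/def2-SVP in the gas phase. The blind forecast of 8.0 kcal/mol for the barrier in electronic energy above the reactant at its lowest located minimum at ωB97M-V/def2-TZVP//B3LYP-D3(BJ)/def2-SVP in the gas phase was 5.6 kcal/mol too high.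

The count can also start at the minimum at the reactant end of the path. That start gives a barrier of 2.1 kcal/mol in electronic energy above the minimum at the reactant end of the path at ωB97M-V/def2-TZVP//B3LYP-D3(BJ)/def2-SVP in the gas phase.

Next comes the choice of method. On the geometries optimised at B3LYP-D3(BJ)/def2-SVP, the saddle point's and those of the minima on both sides, the barrier in electronic energy above the reactant at its lowest located minimum in the gas phase comes to 1.5 kcal/mol at B3LYP-D3(BJ)/def2-SVP, 2.1 kcal/mol at M06-2X/6-311+G(d,p), 3.0 kcal/mol at ωB97X-D/def2-SVP, 2.6 kcal/mol at ωB97X-D/def2-TZVP and 2.4 kcal/mol at ωB97M-V/def2-TZVP. Each of the others can be held against the level of the geometries. Set against B3LYP-D3(BJ)/def2-SVP, M06-2X/6-311+G(d,p)//B3LYP-D3(BJ)/def2-SVP moves the barrier, counted from the reactant at its lowest located minimum, by 0.6 kcal/mol, which counts as about the same, both in electronic energy in the gas phase. The next two share a functional and differ in basis set. Set against B3LYP-D3(BJ)/def2-SVP, ωB97X-D/def2-SVP//B3LYP-D3(BJ)/def2-SVP raises the barrier, counted from the reactant at its lowest located minimum, by 1.5 kcal/mol, both in electronic energy in the gas phase. Set against B3LYP-D3(BJ)/def2-SVP, ωB97X-D/def2-TZVP//B3LYP-D3(BJ)/def2-SVP raises the barrier, counted from the reactant at its lowest located minimum, by 1.1 kcal/mol, both in electronic energy in the gas phase.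

Solvent comes last, with two continuum models for each of two solvents. Going from the gas phase to a conductor-like polarizable continuum model of acetonitrile at B3LYP-D3(BJ)/def2-SVP, in electronic energy, moves the barrier, counted from the reactant at its lowest located minimum, by 0.2 kcal/mol, which counts as about the same. Going from the gas phase to the SMD (solvation model based on density) continuum model of acetonitrile at B3LYP-D3(BJ)/def2-SVP, in electronic energy, moves the barrier, counted from the reactant at its lowest located minimum, by 0.5 kcal/mol, which counts as about the same. Then the other solvent. Going from the gas phase to a conductor-like polarizable continuum model of toluene at B3LYP-D3(BJ)/def2-SVP, in electronic energy, moves the barrier, counted from the reactant at its lowest located minimum, by 0.1 kcal/mol, which counts as about the same. Going from the gas phase to the SMD (solvation model based on density) continuum model of toluene at B3LYP-D3(BJ)/def2-SVP, in electronic energy, moves the barrier, counted from the reactant at its lowest located minimum, by 0.4 kcal/mol, which counts as about the same.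

That leaves where the step leads. The path ends at a reaction energy of -63.1 kcal/mol in electronic energy between the minima at the two ends of the path at ωB97M-V/def2-TZVP//B3LYP-D3(BJ)/def2-SVP in the gas phase. The calculation also reports a reaction energy of -62.1 kcal/mol in electronic energy between the minima at the two ends of the path at B3LYP-D3(BJ)/def2-SVP in the gas phase. The step also has a reaction energy of -60.8 kcal/mol in electronic energy between the separate, relaxed molecules of the two sides at ωB97M-V/def2-TZVP//B3LYP-D3(BJ)/def2-SVP in the gas phase. The blind forecast of -62.0 kcal/mol for the reaction energy in electronic energy between the separate, relaxed molecules of the two sides at ωB97M-V/def2-TZVP//B3LYP-D3(BJ)/def2-SVP in the gas phase was 1.2 kcal/mol too low, which counts as a hit.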